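The problem as it is set: the step `C1OC[C@@H:9]([CH2:6][OH:7])[CH2:8]1>>C1OC[CH:9]=[CH:8]1.[H][H].[O:7]=[CH2:6]` takes one reactant to three products. How high is the barrier, and how long are the four forming and breaking bonds at the transition state? The answer is wanted in the following convention. Bond orders (Wiberg, IAO basis) and IAO charges are ours, at B3LYP-D3(BJ)/def2-SVP on the geometries of the data set of Grambow, Pattanaik and Green, as is any energy named at that level. The saddle point and the energies at ωB97X-D3/def2-TZVP are that set's own: electronic energies in the gas phase, each side as the set optimised it, the molecules of a side together as one complex. The set checked that the motion of the imaginary mode fits the bonds that change, and it reports no path followed down from the saddle point.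

What has to be known at the start is which bonds change, and that can be read off the structures. The reactant `[OH:7][CH2:6][C@H:9]1[CH2:8]COC1` is a five-membered cyclic ether that carries a hydroxymethyl group on C9. C8-H8, O7-H7 and C6-C9 break, and H7-H8 forms. C9-C8 rises to a double bond, and O7-C6 rises to a double bond. The reacting atoms H7, H8, C8, C9, C6 and O7 form a ring of six atoms at the transition state.

What could one say without a computer? The forecaster reasoned that two strong bonds to hydrogen would have to stretch before the new bonds could repay anything. It thought that the ring oxygen and the hydroxymethyl group would give no help, so it expected a barrier above ordinary pericyclic values. The forecaster judged carbon to be the less acidic donor, so it expected C8-H8 to be stretched more than O7-H7.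

How high is the climb, then? The data set has a 92.1 kcal/mol barrier above the reactant. On that height, the blind forecast of 83.0 kcal/mol for the barrier was 9.1 kcal/mol too low. What does the other side look like? There stands a reaction energy of 52.7 kcal/mol. The way back faces a reverse barrier of 39.4 kcal/mol above the products' complex, and the saddle point is late.

How long are the two bonds to hydrogen? The optimised structures show a C8-H8 distance of 1.09 Å in the reactant and a C8-H8 distance of 1.62 Å at the transition state. The forecast of 1.48 Å for C8-H8 was 0.14 Å too short, which counts as a hit. For the hydroxyl hydrogen the same pair of pictures has an O7-H7 distance of 0.96 Å in the reactant and an O7-H7 distance of 1.42 Å at the transition state. As to this second length, the forecast of 1.30 Å for O7-H7 was 0.12 Å too short, which counts as a hit. Which of the two has changed further in bond order? C8-H8 and O7-H7 are about equally far along at the transition state.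

Two bonds remain to be asked about. The carbon-carbon bond shows a C6-C9 distance of 1.51 Å in the reactant and a C6-C9 distance of 2.14 Å at the transition state. Between the two hydrogens the calculation finds an H7-H8 distance of 0.84 Å, beside an H7-H8 distance of 0.75 Å in the products' complex. How evenly do the changes share the work? The bond orders yield a synchronicity of 0.95 at the transition state, and the four forming and breaking bonds have made 66% of their change in bond order on average at the transition state.

In short: a barrier of 92.1 kcal/mol above the reactant at ωB97X-D3/def2-TZVP; H7-H8 at 0.84 Å and C8-H8 at 1.62 Å and C6-C9 at 2.14 Å and O7-H7 at 1.42 Å at the transition state.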